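`C[CH:5]=[N+:8]=[N-:1].CCOC(=O)C[C:9]#[CH:4]`

Ring to keep in view: five atoms, with C5, N8 and N1 from one molecule, C4 and C9 from its partner.

`C[CH:5]=[N+:8]=[N-:1].CCOC(=O)C[C:9]#[CH:4]>>CCOC(=O)C[C:9]1=[CH:4][N:1]=[N:8][C@@H:5]1C`

The three-atom unit belongs to diazoethane. C5 carries a methyl group and one hydrogen and is double-bonded to N8, drawn with a positive charge. N8 is double-bonded to the terminal N1, drawn with a negative charge. The partner is a terminal alkyne. C4 is its end carbon and carries one hydrogen. C9 is triple-bonded to C4 and carries a methylene group, which leads on to an ethyl ester group.

Two bonds form, one at each end of the three-atom unit: C5-C9 closes between the diazo carbon and the substituted alkyne carbon, and N1-C4 closes between the terminal nitrogen and the end carbon of the alkyne. In the same step, C5-N8 drops to a single bond and C9-C4 drops to a double bond.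

What is new in the product is a ring of five atoms, uncharged as drawn. C5 is now a stereocentre, singly bonded to both of its ring neighbours.

We have computed 44 reactions of this reaction's class ourselves and counted them into a card (the numbers of one class's reactions, counted together); as drawn, each of them is a 1,3-dipolar cycloaddition of a diazo compound to an alkyne; these reactions all pair a diazo compound with a terminal alkyne; the card takes, of each reaction, the path that bonds the substituted carbon of the alkyne to the carbon end of the dipole. Measured from the separated molecules, every barrier here is an electronic energy at ωB97M-V/def2-TZVP//B3LYP-D3(BJ)/def2-SVP in the gas phase. On the card the middle eight tenths of the barriers run from 12.3 kcal/mol to 18.8 kcal/mol, around a median of 15.3 kcal/mol. Tried on its own members, each left out in turn, the median of the others misses the calculated barrier by 2.6 kcal/mol on the mean; 55% of these estimates lie within two kcal/mol. Made without this reaction, the estimate is 15.6 kcal/mol. The calculation on this reaction itself puts the barrier at 14.7 kcal/mol. This reaction's barrier falls inside the span of eight of ten of the card's barriers. By 0.9 kcal/mol the estimate is too high: a miss smaller than the card's mean error, 2.6 kcal/mol. At the saddle point, C5-C9 measures 2.24 Å to 2.34 Å in eight of ten of the card's reactions, 2.27 Å by the card's estimate and 2.27 Å in the calculation; N1-C4 measures 2.12 Å to 2.33 Å in eight of ten of the card's reactions, 2.30 Å by the card's estimate and 2.33 Å in the calculation.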